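I read the drawing first. The reaction for the 2-furyl case is `C[C:6](=[O:4])[C:1](c1ccco1)=[C:9]=[O:7].[CH2:5]=[O:3]>>C[C:6]1=[C:1](c2ccco2)[C:9](=[O:7])[O:3][CH2:5][O:4]1`. On the left stand the ketene `C[C:6](=[O:4])[C:1](=[C:9]=[O:7])c1ccco1` and formaldehyde, `[CH2:5]=[O:3]`. C9 is the ketene carbon and holds O7. C1 is joined to C9 on one side and to C6 on the other. C6 bears a methyl group and O4. The 2-furyl ring sits on C1. Formaldehyde brings C5 and O3. Two bonds form: O4-C5 and C9-O3. So a ring closes through O4, C6, C1, C9, O3 and C5. C6-C1 rises to a double bond. O4-C6 drops to a single bond. C1-C9 drops to a single bond. C5-O3 drops to a single bond.

Now the one change. The second member carries an oxazol-2-yl ring on C1: `C[C:6](=[O:4])[C:1](=[C:9]=[O:7])c1ncco1`. C1 forms no new bond itself. It stands next to C9, the atom that takes on O3.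

What would one expect from these structures? The forecaster reasoned that C1 would sit inside a fragment taking up negative charge as O3 attacks C9. It thought the 2-furyl ring would donate through its ring oxygen and stabilise the starting ketene. The forecaster expected the oxazol-2-yl ring to act as an acceptor, with its nitrogen beside the point of attachment. That ring should make C9 more electrophilic and should stabilise charge on the C1-C9 side. The forecaster concluded that the oxazol-2-yl member would have the lower barrier. It judged that the place of the group on C1 would limit the gap.

Now the barriers. Energies are given in electronic energy at ωB97M-V/def2-TZVP//B3LYP-D3(BJ)/def2-SVP in the gas phase, unless something else is named, and a barrier is counted from the separated molecules. The blind forecast that the oxazol-2-yl member would have the lower barrier does not hold: the barrier in electronic energy above the separated molecules at ωB97M-V/def2-TZVP//B3LYP-D3(BJ)/def2-SVP in the gas phase for the oxazol-2-yl member, 5.3 kcal/mol, is higher than that for the 2-furyl member, 3.7 kcal/mol.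

I set the two members side by side. The barrier in electronic energy above the separated molecules at ωB97M-V/def2-TZVP//B3LYP-D3(BJ)/def2-SVP in the gas phase of the 2-furyl member lies 1.6 kcal/mol below that of the oxazol-2-yl member. The blind forecast of 1.5 kcal/mol for the gap by which the oxazol-2-yl member would lie below the other, both barriers taken in electronic energy above the separated molecules at ωB97M-V/def2-TZVP//B3LYP-D3(BJ)/def2-SVP in the gas phase, came out 3.1 kcal/mol too large.

With the barriers fixed, I go to the structures behind them. By bond order is meant the Wiberg bond order in the IAO basis, by charge the IAO charge, at B3LYP-D3(BJ)/def2-SVP. The group stands beside C9. The bond to ask about now is C9-O3. C9-O3 at the transition state of the 2-furyl member, 2.15 Å, is longer than that bond at the transition state of the oxazol-2-yl member, 2.11 Å. Then comes O4-C5, along with the charges on the reacting atoms. The two members are about the same in the O4-C5 distance, the charge on O4, the charge on C9, the charge on C5 and the charge on O3, all at the transition state.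

I want both forming bonds in each member. I start with the 2-furyl ring. The calculation has 2.15 Å for O4-C5 and 2.15 Å for C9-O3 at the transition state of the 2-furyl member. At the transition state of the 2-furyl member, O4-C5 and C9-O3 are about equally far along. Now the oxazol-2-yl ring. Its optimised structure has 2.14 Å for O4-C5 and 2.11 Å for C9-O3 at the transition state of the oxazol-2-yl member. C9-O3 and O4-C5 are about equally far along at the transition state of the oxazol-2-yl member.

Where on the path do these structures stand? The transition state is early in both members.

Where does the step end? The reaction energy in electronic energy between the separate, relaxed molecules of the two sides at ωB97M-V/def2-TZVP//B3LYP-D3(BJ)/def2-SVP in the gas phase for the 2-furyl member, -37.0 kcal/mol, is lower than that for the oxazol-2-yl member, -34.8 kcal/mol.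

One pair of barriers remains. The barrier in electronic energy above the separated molecules at B3LYP-D3(BJ)/def2-SVP in the gas phase for the oxazol-2-yl member, 0.7 kcal/mol, and that for the 2-furyl member, 0.3 kcal/mol, are about the same.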